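In `C[SiH2:3][CH2:1][C@H:8](c1cccc(C(F)(F)F)c1)[F:2]>>C[SiH2:3][F:2].FC(F)(F)c1cccc([CH:8]=[CH2:1])c1`, one bond has to be made, Si3-F2, and two have to be broken, Si3-C1 and C8-F2. As drawn, from left to right, this step is a four-centre beta-elimination of a 2-substituted ethylsilane. In the drawing, C8 carries the fluorine F2 and a benzene ring with a trifluoromethyl group in the meta position, while C1 is the methylene carbon between C8 and the silicon atom Si3, which also bears a methyl group and two hydrogens. F2 passes from C8 to Si3, the silicon fragment leaves as a fluorosilane, and C1-C8 rises to a double bond.

The saddle point of this step and the minima on both sides were optimised at B3LYP-D3(BJ)/def2-SVP, and each of the other levels named below is a single point on those geometries. How high is the saddle point, and what height does each level assign to it? What does each level say of the balance between the two sides?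

Unless something else is named, barriers are counted from the reactant at its lowest located minimum and given in electronic energy, in the gas phase, at B3LYP-D3(BJ)/def2-SVP. For the step as drawn, the calculation gives a 34.4 kcal/mol barrier at B3LYP-D3(BJ)/def2-SVP in the gas phase, in electronic energy, above the reactant at its lowest located minimum. The first single point comes to a 37.2 kcal/mol barrier at M06-2X/def2-TZVP//B3LYP-D3(BJ)/def2-SVP in the gas phase, in electronic energy, above the reactant at its lowest located minimum. The second yields a 34.1 kcal/mol barrier at PBE0-D3(BJ)/def2-TZVP//B3LYP-D3(BJ)/def2-SVP in the gas phase, in electronic energy, above the reactant at its lowest located minimum. A third single point returns a 33.7 kcal/mol barrier at ωB97M-V/def2-TZVP//B3LYP-D3(BJ)/def2-SVP in the gas phase, in electronic energy, above the reactant at its lowest located minimum. The fourth, which closes the series, supplies a 39.0 kcal/mol barrier at ωB97X-D/def2-SVP//B3LYP-D3(BJ)/def2-SVP in the gas phase, in electronic energy, above the reactant at its lowest located minimum.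

Now the energy of the whole step, with the fluorosilane and the alkene as products. The level of the geometry yields a -12.0 kcal/mol reaction energy at B3LYP-D3(BJ)/def2-SVP in the gas phase, in electronic energy, between the separate, relaxed molecules of the two sides. The same four single points, in the same sequence, begin with a -18.2 kcal/mol reaction energy at M06-2X/def2-TZVP//B3LYP-D3(BJ)/def2-SVP in the gas phase, in electronic energy, between the separate, relaxed molecules of the two sides. Next stands a -13.5 kcal/mol reaction energy at PBE0-D3(BJ)/def2-TZVP//B3LYP-D3(BJ)/def2-SVP in the gas phase, in electronic energy, between the separate, relaxed molecules of the two sides. The third is a -16.1 kcal/mol reaction energy at ωB97M-V/def2-TZVP//B3LYP-D3(BJ)/def2-SVP in the gas phase, in electronic energy, between the separate, relaxed molecules of the two sides. The series closes with a -8.2 kcal/mol reaction energy at ωB97X-D/def2-SVP//B3LYP-D3(BJ)/def2-SVP in the gas phase, in electronic energy, between the separate, relaxed molecules of the two sides.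

How far does each single point stand from the geometry's own level for the barrier? Taking the levels in the same sequence, in electronic energy in the gas phase, the change from B3LYP-D3(BJ)/def2-SVP to M06-2X/def2-TZVP//B3LYP-D3(BJ)/def2-SVP raises the barrier, counted from the reactant at its lowest located minimum, by 2.8 kcal/mol. For the second single point, in electronic energy in the gas phase, the change from B3LYP-D3(BJ)/def2-SVP to PBE0-D3(BJ)/def2-TZVP//B3LYP-D3(BJ)/def2-SVP moves the barrier, counted from the reactant at its lowest located minimum, by 0.3 kcal/mol: the two values count as about the same. For the third, in electronic energy in the gas phase, the change from B3LYP-D3(BJ)/def2-SVP to ωB97M-V/def2-TZVP//B3LYP-D3(BJ)/def2-SVP moves the barrier, counted from the reactant at its lowest located minimum, by 0.7 kcal/mol: the two values count as about the same. For the fourth, in electronic energy in the gas phase, the change from B3LYP-D3(BJ)/def2-SVP to ωB97X-D/def2-SVP//B3LYP-D3(BJ)/def2-SVP raises the barrier, counted from the reactant at its lowest located minimum, by 4.6 kcal/mol.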